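`CCC(=O)[N-:4][N+:5](C)=[CH2:9].OC[C:8]#[CH:3]>>CCC(=O)[N:4]1[N:5](C)[CH2:9][C:8](CO)=[CH:3]1`

`CCC(=O)[N-:4][N+:5](C)=[CH2:9].C[C:8]#[CH:3]>>CCC(=O)[N:4]1[N:5](C)[CH2:9][C:8](C)=[CH:3]1`

Each of the two reactions drawn here, read from left to right, is a 1,3-dipolar cycloaddition of an azomethine imine to an alkyne.

The single change between the two structures is the group on C8 of the alkyne: a hydroxymethyl group in the hydroxymethyl member, whose alkyne is propargyl alcohol, and a methyl group in the methyl member, whose alkyne is propyne. In each alkyne, C8 is joined by a triple bond to C3, a terminal carbon that bears one hydrogen. The azomethine imine is the same molecule in both reactions. Its C9 is a methylene carbon double-bonded to N5, which carries a methyl group and a formal positive charge; N5 is bonded to N4, which carries a propanoyl group and a formal negative charge. In both reactions two bonds form, C9-C8 and N4-C3, and no bond breaks. C9-N5 drops to a single bond, and C8-C3 drops from a triple to a double bond. The changed group stands directly on a reacting atom, C8, which gains the bond to C9. Each product is a five-membered ring of N4, N5, C9, C8 and C3 with no formal charges, the propanoyl group on N4 and the methyl group on N5; the hydroxymethyl or methyl group stays on C8.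

The two barriers have the same kind of zero: the separated molecules; each structure is the one optimised in the gas phase, with the solvent model added by a single-point calculation; all barriers here are electronic energies from one level, B3LYP-D3(BJ)/def2-SVP; two barriers that lie 1.0 kcal/mol or less apart count as too close to call. For the hydroxymethyl member the barrier in the gas phase is 7.7 kcal/mol, for the methyl member it is 10.4 kcal/mol: the two lie 2.7 kcal/mol apart, and the hydroxymethyl member has the lower barrier. The barriers in a conductor-like polarizable continuum model of toluene are 8.9 kcal/mol for the hydroxymethyl member and 11.7 kcal/mol for the methyl member; between the two lies a gap of 2.8 kcal/mol, the hydroxymethyl member being the lower. Going from the gas phase to the conductor-like model of toluene, the barrier of the hydroxymethyl member moves by +1.2 kcal/mol, that of the methyl member by +1.3 kcal/mol: the gap (the methyl member's barrier less the hydroxymethyl member's) goes from +2.7 kcal/mol to +2.8 kcal/mol and so moves by 0.1 kcal/mol. Among 150 counted pairs that 171 reactions of the class form, a single barrier moves by a median of 1.8 kcal/mol, the gap of a pair by a median of 0.3 kcal/mol, signs left aside; eight of ten gaps stay within 0.7 kcal/mol; 104 of the pairs have a gap that is called in the gas phase: in the conductor-like model of toluene the order is kept in 92 of these, turned round in none and too close to call in 12; this pair is one of those counted. As for a further pair of this class, the gap in the conductor-like model of toluene is estimated as the gap in the gas phase, plus or minus 0.7 kcal/mol in eight cases of ten; against a gap's 0.3 kcal/mol, a barrier's own median move is 1.8 kcal/mol: twice as much or more; these numbers leave aside how near the continuum model comes to the truth. Here the gap moves by 0.1 kcal/mol, which is within the allowance of 0.7 kcal/mol; the hydroxymethyl member has the lower barrier in the gas phase and in the conductor-like model of toluene alike: the order holds.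

How often such an estimate holds was counted on some computed cases of the class; for further cases it may hold less often.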